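`[CH2:9]=[O+:5][O-:3].CC(C)(C)[OH:7]`

Two separate molecules stand on the left side: a tert-butyl group sits on the hydroxyl oxygen O7 of the alcohol `CC(C)(C)[OH:7]`, and the methylene end C9 of the carbonyl oxide `[CH2:9]=[O+:5][O-:3]` carries hydrogens alone, with a formal positive charge on the neighbouring O5 and a formal negative charge on the terminal O3. The reaction as drawn is `[CH2:9]=[O+:5][O-:3].CC(C)(C)[OH:7]>>CC(C)(C)[O:7][CH2:9][O:5][OH:3]`. As drawn, from left to right, this step is an addition of the O-H bond of a single water or alcohol molecule across a carbonyl oxide, computed in the gas phase. The right side holds one neutral molecule, `CC(C)(C)[O:7][CH2:9][O:5][OH:3]`, with a tert-butoxy group and a hydroperoxide end on the same methylene carbon. All atoms of both reactants reappear in this product, and no further molecule is released. C9-O7 is a new bond between the alcohol oxygen and the methylene carbon. O3-H7 is a new bond at the terminal oxygen, and it carries the hydrogen that O7 held on the left side. O7-H7 is lost. C9-O5 drops to a single bond. O5 and O3 carry no formal charge in the product. Throughout this class two molecules become one; both reaction energies are taken between the separate, relaxed molecules of the two sides, the reactant side's energy being taken off the product side's; geometries, harmonic frequencies and energies are all computed at B3LYP-D3(BJ)/def2-SVP in the gas phase. A correction of +3.8 kcal/mol leads from this step's reaction energy of -52.7 kcal/mol in electronic energy to -48.9 kcal/mol with zero-point energy. The correction is a change in zero-point energy, the energy that every vibration keeps even at absolute zero: two molecules end as one, so free motion has turned into further vibrations, and the product side holds more zero-point energy. Whatever the class, over 22,029 computed steps in which two molecules become one, the largest with 28 non-hydrogen atoms, the middle one of the corrections is +4.5 kcal/mol; four in five stay between +3.4 kcal/mol and +5.6 kcal/mol; without a class to go by, the estimate is the electronic reaction energy plus 4.5 kcal/mol, give or take 1.1 kcal/mol. That count is mostly of cycloadditions, though, and a whole class of any kind can lie outside its margin. Counting this class alone, 95 steps give a median correction of +3.7 kcal/mol, four in five between +2.9 kcal/mol and +4.9 kcal/mol; this step lies inside that range. The reaction energy with zero-point energy of a further step of this class is estimated by its electronic reaction energy plus 3.7 kcal/mol, the margin being 1.2 kcal/mol, as far as that range reaches from the median; it is the correction's spread that the margin measures: how accurate the reaction energy is at this level is another matter. Here the rule by the count of molecules yields -48.2 kcal/mol and the calculation -48.9 kcal/mol: a gap of 0.7 kcal/mol, inside that rule's margin of 1.1 kcal/mol. The class's rule on this step: -52.7 kcal/mol plus 3.7 kcal/mol gives -49.0 kcal/mol, 0.1 kcal/mol from the computed -48.9 kcal/mol, inside the class's margin of 1.2 kcal/mol; the nearer estimate is the class's.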